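What sits on and next to the reacting atoms in `CCO[C@H:8](C)[CH2:6][O:1][CH:4]=[O:5]>>CCO[C:8](C)=[CH2:6].[O:1]=[CH:4][OH:5]`? C8 carries an ethoxy group, a methyl group and H8, and is bonded to the methylene carbon C6. C6 carries O1, the ester oxygen of a formate group. O1 is bonded to the formyl carbon C4, and C4 bears a hydrogen and the carbonyl oxygen O5. The two neighbouring carbons C6 and C8 each bear one oxygen: C6 the ester oxygen O1, C8 the oxygen of the ethoxy group. With four different groups on it, C8 is a stereocentre as drawn. No atom carries a formal charge on either side of the reaction.

The step drawn here, read from left to right, is an ester pyrolysis (syn elimination of an acid from a carboxylic or carbonic ester).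

Which bonds change? H8-C8 breaks, C6-O1 breaks, and H8-O5 forms. C8-C6 rises to a double bond, O1-C4 rises to a double bond, and C4-O5 drops to a single bond.

Which atoms take part? There are six: H8, C8, C6, O1, C4 and O5. At the saddle point these reacting atoms form a ring of six atoms, running from H8 through C8, C6, O1, C4 and O5 back to H8. The ethoxy group, the methyl group on C8 and the hydrogen on C4 keep their bonds as drawn.

What comes out? Two molecules separate. In `[CH2:6]=[C:8](C)OCC` the new feature is the double bond C8-C6: C8 now bears the ethoxy group, the methyl group and that double bond, and is no longer a stereocentre, while C6 is a terminal methylene carbon. In `[O:1]=[CH:4][OH:5]`, formic acid, O1 is now the carbonyl oxygen on C4, and O5 is a hydroxyl oxygen bearing the former H8.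

The geometries come from B3LYP-D3(BJ)/def2-SVP; the barriers, electronic energies in the gas phase, count from the reactant at its lowest located minimum. This step's barrier reads 62.2 kcal/mol at M06-2X/def2-TZVP and 59.4 kcal/mol at ωB97M-V/def2-TZVP, a move by -2.8 kcal/mol. The 151 steps of its class computed alike show -2.5 kcal/mol in the median for that change, eight of ten between -2.8 kcal/mol and -1.5 kcal/mol: this step lies at the lower edge of that span. What to allow for on a next step of this class computed alike: 1.0 kcal/mol around the barrier at M06-2X/def2-TZVP with the class's median added, as in eight of ten or more of these steps. On this step itself 62.2 kcal/mol with the median added gives 59.7 kcal/mol, 0.3 kcal/mol from the 59.4 kcal/mol at ωB97M-V/def2-TZVP: within that allowance; without the median added the miss is 2.8 kcal/mol; this step is one of the 151 steps counted.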